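Two bonds have to be made in `CCC(=O)[C:2]#[N+:7][S-:8].CC(C)(C)[C:3]#[CH:5]>>CCC(=O)[c:2]1[n:7][s:8][c:3](C(C)(C)C)[cH:5]1`: C2-C5 and S8-C3 form. No bond has to break outright. As drawn, from left to right, this step is a 1,3-dipolar cycloaddition of a nitrile sulfide to an alkyne.

The nitrile sulfide `CCC(=O)[C:2]#[N+:7][S-:8]` is drawn as a chain of C2, N7 and S8, with a triple bond between C2 and N7, a formal plus charge on N7 and a formal minus charge on S8. Its C2 carries a propanoyl group, a ketone carbonyl that ends in an ethyl group, so the carbon that has to bond to the alkyne stands directly next to the carbonyl carbon. The alkyne `CC(C)(C)[C:3]#[CH:5]` is a terminal one. Its triple bond joins C5, which bears the one hydrogen, to C3, which bears a tert-butyl group, a quaternary carbon with three methyl groups on it.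

The two ends of the chain, C2 and S8, are the atoms that meet the alkyne: C2 takes C5, and S8 takes C3. The hydrogen-bearing end of the alkyne thus joins the carbon with the ketone on it, and the tert-butyl end joins sulfur. N7 gains no new partner and stays between C2 and S8.

The product `CCC(=O)[c:2]1[cH:5][c:3](C(C)(C)C)[s:8][n:7]1` is an isothiazole, a five-membered ring of C2, N7, S8, C3 and C5 in which the drawing shows no triple bond and no formal charge; C2 now bears the propanoyl group in the ring, C5 its hydrogen, and C3 the tert-butyl group.

On geometries from B3LYP-D3(BJ)/def2-SVP throughout: electronic energies in the gas phase, with barriers from the complex of the two partners. From the separated molecules this step's barrier at B3LYP-D3(BJ)/def2-SVP reads 0.0 kcal/mol; they first bind to a complex 6.8 kcal/mol below them, and from that complex the barriers here are counted. One caution: in a basis of this size each partner borrows the other's basis functions once the two are close, which lowers the complex and the transition state by a few kcal/mol against the separated molecules (basis-set superposition). 6.8 kcal/mol at B3LYP-D3(BJ)/def2-SVP, 11.2 kcal/mol at ωB97M-V/def2-TZVP: this step's barrier moves by +4.4 kcal/mol between the two. Eight of ten of the 363 steps of its class computed alike show a move between +0.8 kcal/mol and +3.1 kcal/mol, with a median of +2.1 kcal/mol: this step lies over the upper end of that span. Add the class's median to a barrier at B3LYP-D3(BJ)/def2-SVP: in eight of ten or more of these steps the sum lay within 1.3 kcal/mol of the barrier at ωB97M-V/def2-TZVP; on a next step of the class allow for as much. On this step itself 6.8 kcal/mol with the median added gives 8.9 kcal/mol, 2.3 kcal/mol from the 11.2 kcal/mol at ωB97M-V/def2-TZVP: outside that allowance; with nothing added the two barriers lie 4.4 kcal/mol apart; this step is itself among the 363 steps counted.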